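Start with the drawing. The reactant `C[C:4]1=[N:1]C[CH2:8][O:5]1` is a five-membered ring. C4 carries a methyl group and sits between N1 and O5, with a double bond to the nitrogen and a single bond to the oxygen. O5 is also tied to the methylene carbon C8, and one further methylene links C8 back round to N1. The product `C[C:4]([N:1]1C[CH2:8]1)=[O:5]` is a three-membered ring made of N1, C8 and that linking methylene, with an acetyl group hanging on the nitrogen. To get from one to the other, N1-C8 forms and C8-O5 breaks. In the same step C4-O5 rises to a double bond and C4-N1 drops to a single bond. The four reacting atoms N1, C4, O5 and C8 make up a ring of four atoms at the transition state.

What would one expect from the structures alone? The forecaster reasoned that a comfortable five-membered ring is traded for a tight three-membered one, and that the new amide carbonyl would not pay for this. It reasoned that the product should therefore sit above the reactant in energy, so the transition state should look like the product. The forecaster thought that N1 could not reach C8 from the side opposite the leaving oxygen. It reasoned that the carbon-oxygen bond would have to stretch, with positive character building on the methylene carbon, before the nitrogen could bond. Both changes were still expected to pass over one saddle with no intermediate between them. The forecaster argued that an awkward line of attack, a costly product and a plain methylene carbon with little to support a positive charge should make the climb a very demanding one.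

Now walk the path from the reactant end. Two conventions apply throughout: barriers are counted from the minimum at the reactant end of the path; unless something else is named they are given in electronic energy, in the gas phase, at B3LYP-D3(BJ)/def2-SVP, and the bond orders are of Wiberg's kind, in the IAO basis.

The thing to watch at the opening of the walk is the pair of distances from C8, one to its oxygen and one to the nitrogen. 23% into the stretch of the path in which the bonds change, the electronic energy at B3LYP-D3(BJ)/def2-SVP in the gas phase stands at 40.9 kcal/mol above the minimum at the reactant end of the path; N1-C8 is 2.29 Å long (bond order 0.08), C8-O5 is 2.01 Å long (0.67).

Next comes the top of the path. There the calculation finds a barrier in electronic energy above the minimum at the reactant end of the path at B3LYP-D3(BJ)/def2-SVP in the gas phase that comes to 61.0 kcal/mol. A single-point check on the same geometry returns a barrier in electronic energy above the minimum at the reactant end of the path at ωB97M-V/def2-TZVP//B3LYP-D3(BJ)/def2-SVP in the gas phase that comes to 64.7 kcal/mol. On the height, the blind forecast of 48.0 kcal/mol for the barrier in electronic energy above the minimum at the reactant end of the path at B3LYP-D3(BJ)/def2-SVP in the gas phase lies 13.0 kcal/mol under the calculated value.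

Where along the bond changes does that top sit? The transition state lies at 55% of the stretch of the path in which the bonds change. The blind forecast that the transition state would be late holds: judged by how far the bond changes have come, the transition state is late.

Now the sequence of the two bonds at C8. C8-O5 reaches half of its change at 39% of the stretch of the path in which the bonds change, and N1-C8 reaches half of its change at 57% of that stretch. The blind forecast that C8-O5 would change before N1-C8 along the path holds: along the path C8-O5 changes before N1-C8.

As for the profile as a whole, the forecast that the path would run in one stage holds: the path has a single stage.

What remains is the product end, where the small ring and the distance from C8 to the carbonyl oxygen are the things to inspect. 99% into the stretch of the path in which the bonds change, the electronic energy at B3LYP-D3(BJ)/def2-SVP in the gas phase stands at 30.0 kcal/mol above the minimum at the reactant end of the path; N1-C8 is 1.61 Å long (bond order 0.89), C8-O5 is 2.55 Å long (0.03).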